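Notes to self, so I can rebuild this one cold. The forecaster could see the drawn reaction, the bonds that change, the level and the medium. It could see no number of the calculation. Here is that reaction: `C[C:9]1=[C:1](c2ccccc2F)[N:4](C)[C:6](=[O:7])[C:5]1=O>>C[C:9](/[C:1](c1ccccc1F)=[N:4]/C)=[C:5]=O.[C-:6]#[O+:7]`. The step drawn here, read from left to right, is a loss of carbon monoxide from a pyrrole-2,3-dione to an imidoylketene.

Read the left side carefully. The reactant has a five-membered ring. Its atoms run N4, C6, C5, C9, C1. C6 and C5 are neighbouring carbonyl carbons, and C6 bears O7. N4 and C9 each carry a methyl group, C1 carries a fluorophenyl group, and C9 and C1 share the ring double bond. Two bonds break, N4-C6 and C6-C5. Both sit at C6. C6 leaves the ring with O7 as carbon monoxide, `[C-]#[O+]`. The open chain `C/[N:4]=[C:1](/[C:9](C)=[C:5]=O)c1ccccc1F` stays behind. In that chain N4-C1 rises to a double bond, C5-C9 rises to a double bond, and C9-C1 drops to a single bond, while in the leaving unit C6-O7 rises to a triple bond. C5 is then the central carbon of the ketene unit.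

From these structures the forecaster pictured C6 departing in one uneven motion. It reasoned that C6-C5 would be the weak bond, since it joins two carbonyl carbons. It expected the electrons of the ring double bond to push that rupture toward the nascent ketene. The forecaster thought that N4-C6 would resist stretching because of partial double-bond character from the nitrogen lone pair. It expected C6-C5 to have stretched well beyond N4-C6 at the transition state.

Then the energy. The forecaster reasoned that this loss of carbon monoxide should be uphill because a strong pair of ring bonds would be traded for the weaker pi bonds of a ketene and a free diatomic. It concluded that an uphill fragmentation in one motion should have a late transition state. It judged the barrier to be on the scale of a thermal fragmentation heated short of pyrolysis.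

Now the calculation, beginning with the height of the climb. Unless something else is named, an energy here is an electronic energy at B3LYP-D3(BJ)/def2-TZVP on geometries from B3LYP-D3(BJ)/def2-SVP in the gas phase, and a barrier is counted from the minimum at the reactant end of the path. For this step the calculation gives a barrier of 45.1 kcal/mol in electronic energy above the minimum at the reactant end of the path at B3LYP-D3(BJ)/def2-TZVP//B3LYP-D3(BJ)/def2-SVP in the gas phase. The blind forecast of 34.0 kcal/mol for the barrier in electronic energy above the minimum at the reactant end of the path at B3LYP-D3(BJ)/def2-TZVP//B3LYP-D3(BJ)/def2-SVP in the gas phase was 11.1 kcal/mol too low. The computed path closes with a reaction energy of 33.7 kcal/mol in electronic energy between the minima at the two ends of the path at B3LYP-D3(BJ)/def2-TZVP//B3LYP-D3(BJ)/def2-SVP in the gas phase.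

Next the two ring bonds, one at a time. The reactant end of the path has N4-C6 measuring 1.39 Å at the reactant end of the path, and the optimised transition state has N4-C6 measuring 2.11 Å at the transition state. The forecast of 1.80 Å for N4-C6 was 0.31 Å too short. For the other ring bond, the reactant end has C6-C5 measuring 1.56 Å at the reactant end of the path, and the transition state has C6-C5 measuring 2.29 Å at the transition state. The forecast of 2.15 Å for C6-C5 was 0.14 Å too short, which counts as a hit.

Lengths done, on to the electrons. By bond order is meant the Wiberg bond order in the IAO basis, by charge the IAO charge, at B3LYP-D3(BJ)/def2-SVP. Of the two ring bonds, the bond order of C6-C5 at the transition state, 0.23, is smaller than that of N4-C6, 0.30. Inside the leaving unit the calculation has a bond order of 2.33 for C6-O7 at the transition state. Along the chain the transition state shows a bond order of 1.69 for N4-C1, a bond order of 1.50 for C5-C9 and a bond order of 1.13 for C9-C1. On the departing carbon, the charges are 0.37 e on C6 at the reactant end of the path and 0.18 e on C6 at the transition state. The ketene centre to be has 0.30 e on C5 at the reactant end of the path and 0.43 e on C5 at the transition state.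

Last question: where on the path does the saddle point sit? The two breaking bonds have made 74% of their change in bond order on average. The blind forecast that the transition state would be late holds: this is a late transition state.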